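The question is what the step `CC(=O)c1ccc(/[N:1]=[C:8](\C)[O:6][C:7](C)=O)cc1>>CC(=O)c1ccc([N:1]([C:7](C)=O)[C:8](C)=[O:6])cc1` does, how high its barrier stands and how its transition state looks.

At first sight of the structures the forecaster reasoned that the acetyl group would migrate from O6 to N1 within one molecule. In the structures as drawn, O6 links C8 to the acetyl carbon C7, and N1 is doubly bonded to C8 and singly bonded to an aryl ring. That ring bears a second acetyl group para to N1, and C8 carries a methyl group. N1-C7 forms and O6-C7 breaks, while C8-N1 drops to a single bond and C8-O6 rises to a double bond. As drawn, from left to right, this step is a Mumm rearrangement.

The forecaster pictured one cyclic event in which N1 would attack C7 as O6-C7 opened. It expected N1, C8, O6 and C7 to stay close in that cycle, and it judged the geometry to be costly in energy. It reasoned that the para acetyl group would drain density from N1 and make that nitrogen a somewhat poorer nucleophile, which would push the barrier up slightly. The forecaster expected the step to be strongly downhill, and it thought that this release of energy would temper the barrier a little. The forecaster expected the forming N1-C7 to be somewhat longer than the breaking O6-C7 at the transition state. It reasoned that both bonds would be substantially partial. It thought that the cyclic geometry would enforce a balanced arrangement, and it concluded that the transition state would be central.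

The energies come next. Energies are given in electronic energy at ωB97M-V/def2-TZVP//B3LYP-D3(BJ)/def2-SVP in the gas phase, unless something else is named, and a barrier is counted from the reactant at its lowest located minimum. For the step as a whole the calculation yields a reaction energy in electronic energy between the separate, relaxed molecules of the two sides at ωB97M-V/def2-TZVP//B3LYP-D3(BJ)/def2-SVP in the gas phase that comes to -10.9 kcal/mol. On the climb to the saddle point, the barrier in electronic energy above the reactant at its lowest located minimum in the gas phase, always with the saddle point and the minima on both sides as optimised at B3LYP-D3(BJ)/def2-SVP, comes to 17.8 kcal/mol at B3LYP-D3(BJ)/def2-SVP, 18.0 kcal/mol at B3LYP-D3(BJ)/6-31G(d), 22.9 kcal/mol at M06-2X/def2-TZVP, 17.6 kcal/mol at PBE0-D3(BJ)/def2-SVP and 20.7 kcal/mol at ωB97M-V/def2-TZVP. The blind forecast of 28.0 kcal/mol for the barrier in electronic energy above the reactant at its lowest located minimum at ωB97M-V/def2-TZVP//B3LYP-D3(BJ)/def2-SVP in the gas phase was 7.3 kcal/mol too high.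

Two continuum media were also tried. Going from the gas phase to a conductor-like polarizable continuum model of acetonitrile at B3LYP-D3(BJ)/def2-SVP, in electronic energy, moves the barrier, counted from the reactant at its lowest located minimum, by 0.7 kcal/mol, which counts as about the same. With the second model of the same medium, going from the gas phase to the SMD (solvation model based on density) continuum model of acetonitrile at B3LYP-D3(BJ)/def2-SVP, in electronic energy, lowers the barrier, counted from the reactant at its lowest located minimum, by 1.5 kcal/mol. For the other medium, going from the gas phase to a conductor-like polarizable continuum model of toluene at B3LYP-D3(BJ)/def2-SVP, in electronic energy, moves the barrier, counted from the reactant at its lowest located minimum, by 0.4 kcal/mol, which counts as about the same. With its second model, going from the gas phase to the SMD (solvation model based on density) continuum model of toluene at B3LYP-D3(BJ)/def2-SVP, in electronic energy, lowers the barrier, counted from the reactant at its lowest located minimum, by 1.6 kcal/mol.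

The geometry of the changing bonds is the next matter. The bond that breaks starts out with an O6-C7 distance of 1.40 Å at the reactant end of the path. The optimised saddle point has an O6-C7 distance of 1.78 Å at the transition state. The forecast of 1.75 Å for O6-C7 was 0.03 Å too short, which counts as a hit. The bond that forms stands at an N1-C7 distance of 1.91 Å. The forecast of 1.95 Å for N1-C7 was 0.04 Å too long, which counts as a hit. The path ends on an N1-C7 distance of 1.43 Å at the product end of the path.

Now the electronic structure of the saddle point. Bond orders are Wiberg bond orders in the IAO basis and charges are IAO charges, at B3LYP-D3(BJ)/def2-SVP. The two bonds to C7 show a bond order of 0.40 for N1-C7 at the transition state and a bond order of 0.46 for O6-C7. The two bonds at C8 stand at a bond order of 1.34 for C8-O6 and a bond order of 1.47 for C8-N1. The oxygen O6 has -0.32 e on O6 at the reactant end of the path, and the computed saddle point gives -0.42 e on O6 at the transition state. The acyl carbon C7 has 0.53 e on C7 at the reactant end of the path, and the saddle point gives 0.51 e on C7 at the transition state.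

How far have the bonds come at this point? N1-C7 has covered 38% of the way to its product bond order, and O6-C7 has covered 52% of the way to its product bond order. On average the two forming and breaking bonds stand at 45% of their change in bond order, with a synchronicity of 0.84 at the transition state. The blind forecast that the transition state would be central holds: the saddle point is central.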